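`CC(C)C(=O)[N:7]=[S@:8](C)[CH2:3][C:1](Cl)=[CH2:4]`

Look at the atoms that will react. S8 carries a methyl group and a double bond to N7, and N7 carries an acyl group. C3 is a methylene joined to S8 and to C1. C1 bears a chlorine atom and a double bond to the terminal methylene C4.

Here is the step: `CC(C)C(=O)[N:7]=[S@:8](C)[CH2:3][C:1](Cl)=[CH2:4]>>CC(C)C(=O)[N:7]([CH2:4][C:1](Cl)=[CH2:3])[S:8]C`.

The step drawn here, read from left to right, is a [2,3] rearrangement of an allyl sulfilimine to an N-allyl sulfenamide.

Which bonds have to change? C4-N7 forms and C3-S8 breaks, while C4-C1 and N7-S8 drop to single bonds and C1-C3 rises to a double bond.

What should that trade be worth? The forecaster reasoned that a strong carbon-nitrogen bond would replace a weak carbon-sulfur bond and a polarized sulfur-nitrogen linkage, and that the step should be clearly downhill. The forecaster pictured one cyclic transition state for the whole shift. It reasoned that the acyl group would temper the nucleophilicity of nitrogen and raise the barrier a little. It thought the chlorine on C1 would raise the barrier slightly too.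

So how high is the barrier? You need a convention before you can answer. Energies are given in electronic energy at ωB97M-V/def2-TZVP//B3LYP-D3(BJ)/def2-SVP in the gas phase and a barrier is counted from the reactant at its lowest located minimum, unless something else is named.

The calculation gives a barrier of 23.5 kcal/mol at ωB97M-V/def2-TZVP//B3LYP-D3(BJ)/def2-SVP in the gas phase, in electronic energy, above the reactant at its lowest located minimum. The blind forecast of 21.0 kcal/mol for the barrier in electronic energy above the reactant at its lowest located minimum at ωB97M-V/def2-TZVP//B3LYP-D3(BJ)/def2-SVP in the gas phase proved 2.5 kcal/mol too low.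

Is that the one number you should quote? Now bring in the vibrations. Zero-point energy is the energy of vibration that a molecule keeps even in its lowest vibrational state. With that term you have a barrier of 22.8 kcal/mol at ωB97M-V/def2-TZVP//B3LYP-D3(BJ)/def2-SVP in the gas phase, in electronic energy with zero-point energy, above the reactant at its lowest located minimum.

Go on to enthalpy and you reach a barrier of 22.4 kcal/mol at ωB97M-V/def2-TZVP//B3LYP-D3(BJ)/def2-SVP in the gas phase, in enthalpy, above the reactant at its lowest located minimum.

The harmonic treatment of free energy yields a barrier of 24.7 kcal/mol at ωB97M-V/def2-TZVP//B3LYP-D3(BJ)/def2-SVP in the gas phase, in free energy (harmonic, 1 atm), above the reactant at its lowest located minimum.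

Treat the low modes after Grimme and you get a barrier of 23.8 kcal/mol at ωB97M-V/def2-TZVP//B3LYP-D3(BJ)/def2-SVP in the gas phase, in free energy (low modes after Grimme, 1 atm), above the reactant at its lowest located minimum.

What about the standard state? The harmonic treatment now stands at a barrier of 24.7 kcal/mol at ωB97M-V/def2-TZVP//B3LYP-D3(BJ)/def2-SVP in the gas phase, in free energy (harmonic, 1 M), above the reactant at its lowest located minimum. Grimme's treatment stands at a barrier of 23.8 kcal/mol at ωB97M-V/def2-TZVP//B3LYP-D3(BJ)/def2-SVP in the gas phase, in free energy (low modes after Grimme, 1 M), above the reactant at its lowest located minimum.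

Where does the count start? You are dealing with one molecule, so the alternative to its lowest minimum is the minimum that the path itself starts from. From that zero you read a barrier of 23.0 kcal/mol at ωB97M-V/def2-TZVP//B3LYP-D3(BJ)/def2-SVP in the gas phase, in electronic energy, above the minimum at the reactant end of the path.

And where does the step lead?

The path ends with a -18.0 kcal/mol reaction energy at ωB97M-V/def2-TZVP//B3LYP-D3(BJ)/def2-SVP in the gas phase, in electronic energy, between the minima at the two ends of the path.

The geometry level has a -26.6 kcal/mol reaction energy at B3LYP-D3(BJ)/def2-SVP in the gas phase, in electronic energy, between the minima at the two ends of the path.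

You also meet a -21.4 kcal/mol reaction energy at ωB97M-V/def2-TZVP//B3LYP-D3(BJ)/def2-SVP in the gas phase, in electronic energy, between the reactant and the product, each at its lowest located minimum.

The blind forecast of -25.0 kcal/mol for the reaction energy in electronic energy between the reactant and the product, each at its lowest located minimum at ωB97M-V/def2-TZVP//B3LYP-D3(BJ)/def2-SVP in the gas phase proved 3.6 kcal/mol too low.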